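Student: How close can somebody come to this barrier and these bond lengths from the drawn structures alone?

Tutor: Let us begin with what the forecaster could see and what it could not. It had the drawn reaction, `Cc1c(C(c2cccnc2Cl)=O)n[c:3]([O-:1])[nH]1.c1cc([CH2:6][Br:9])ccc1F>>c1c(ccc(c1)F)[CH2:6][O:1][c:3]1nc(c(C)[nH]1)C(=O)c1c(Cl)nccc1.[Br-:9]`, together with the bonds that change. It had no calculated number of any kind, so everything it said came from reading the structures.

The step is a displacement of halide from an alkyl halide by an aryloxide.

Read the drawing with me. On the left, O1 sits on C3, between the two ring nitrogens, and bears the negative charge. C6 is the methylene carbon on the fluorinated ring, and it bears Br9. On the right, O1-C6 forms, C6-Br9 breaks, and bromide stands alone.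

Now the forecaster's reasoning. The forecaster pictured O1 attacking C6 from the back, with bromide leaving in line. The forecaster reasoned that the benzylic carbon would be a favourable centre and that bromide would be a good leaving group. The forecaster thought the oxygen anion would be a weaker nucleophile than a simple alkoxide. In the forecaster's view its charge would be spread over the oxygen, the ring nitrogen and the ketone group, but the last of these is a mistake: resonance carries the charge on to the methyl-bearing ring carbon, not into the ketone. From these two sides the forecaster inferred a figure for the barrier. It expected the new carbon-oxygen bond to be strong and the step to give off energy. It expected C6-Br9 to be stretched at the transition state and O1-C6 to remain long. It guessed one length for each of the two bonds.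

With that reasoning laid out, we can turn to the calculation.

The origin of both energies and geometries is the neural network potential OrbMol v2.

For the energies, numbers mean gas-phase free energy (low modes treated after Grimme, at 298 K and 1 atm), counted from the partners' complex, except where stated.

Take the height of the step next. The calculation arrives at a 15.7 kcal/mol barrier. The path was traced from a single initial conformer.

The blind guess of 12.0 kcal/mol for the barrier proved 3.7 kcal/mol too low.

Now for the structures. Here the charges and the Wiberg bond orders stem from GFN2-xTB.

Around C6, the transition state shows an angle O1-C6-Br9 of 164° in the transition structure. The same picture carries a bond order of 0.28 for O1-C6 at the saddle point and a bond order of 0.51 for C6-Br9. The bond from the oxygen into the ring shows a bond order of 1.34 for C3-O1. Between the two partners, the substrate has given up charge at the saddle point, and the fluorobenzyl bromide has taken up charge at the transition state.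

Let us look at the lengths, one bond at a time, taking the bond that breaks as the first of them. The reactant has C6-Br9 measuring 1.98 Å in the path's first minimum, and the saddle point has C6-Br9 measuring 2.47 Å in the transition structure.

The forecast of 2.36 Å for C6-Br9 lay 0.11 Å too short.

The remaining length belongs to the bond that forms. The product has O1-C6 measuring 1.46 Å in the path's last minimum, and the saddle point has O1-C6 of length 2.08 Å in the transition state.

The forecast of 2.03 Å for O1-C6 came out 0.05 Å too short. The potential was trained to match ωB97M-V in def2-TZVPD.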